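I start from the structures: `C/[N+:5]([O-:3])=[CH:1]/c1ccccc1Cl.C[C:4]#[C:9]CC#N>>C[N:5]1[O:3][C:9](CC#N)=[C:4](C)[C@@H:1]1c1ccccc1Cl`. C1 carries one hydrogen and an ortho-chlorophenyl group. N5 carries a methyl group and O3. C4 carries a methyl group. C9 carries a cyanomethyl group. As drawn, from left to right, this step is a 1,3-dipolar cycloaddition of a nitrone to an alkyne. Two bonds form, C1-C4 and O3-C9. C1-N5 drops to a single bond. I get a five-membered ring holding N5, O3, C9, C4 and C1.

What should the barrier be? The forecaster reasoned that the methylene would insulate the cyano group from the triple bond. The forecaster judged the alkyne to be unactivated. The forecaster thought the aryl group would delocalize the nitrone and raise the barrier. The forecaster argued that both ends of the dipole had to reach disubstituted alkyne carbons. The forecaster expected a barrier above that of a terminal alkyne.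

And the energy of the whole step? The forecaster expected a downhill reaction because the triple bond gives way to a double bond and a sigma bond. It thought the weak nitrogen-oxygen single bond would temper this.

Now the calculation. Unless something else is named, barriers are counted from the separated molecules and given in electronic energy, in the gas phase, at ωB97M-V/def2-TZVP//B3LYP-D3(BJ)/def2-SVP. I begin with a 14.0 kcal/mol barrier at ωB97M-V/def2-TZVP//B3LYP-D3(BJ)/def2-SVP in the gas phase, in electronic energy, above the separated molecules. The blind forecast of 18.5 kcal/mol for the barrier in electronic energy above the separated molecules at ωB97M-V/def2-TZVP//B3LYP-D3(BJ)/def2-SVP in the gas phase lies 4.5 kcal/mol over the calculated value.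

I go on through the kinds of energy, one at a time. Next comes a 15.1 kcal/mol barrier at ωB97M-V/def2-TZVP//B3LYP-D3(BJ)/def2-SVP in the gas phase, in electronic energy with zero-point energy, above the separated molecules. Enthalpy brings a 14.6 kcal/mol barrier at ωB97M-V/def2-TZVP//B3LYP-D3(BJ)/def2-SVP in the gas phase, in enthalpy, above the separated molecules. Free energy brings a 29.0 kcal/mol barrier at ωB97M-V/def2-TZVP//B3LYP-D3(BJ)/def2-SVP in the gas phase, in free energy (harmonic, 1 atm), above the separated molecules. I treat the low modes next and reach a 29.7 kcal/mol barrier at ωB97M-V/def2-TZVP//B3LYP-D3(BJ)/def2-SVP in the gas phase, in free energy (low modes after Grimme, 1 atm), above the separated molecules. The standard state of a free energy for dissolved molecules is a concentration of a mole per litre. With that standard state I have a 27.2 kcal/mol barrier at ωB97M-V/def2-TZVP//B3LYP-D3(BJ)/def2-SVP in the gas phase, in free energy (harmonic, 1 M), above the separated molecules. With the low modes treated as well I land on a 27.8 kcal/mol barrier at ωB97M-V/def2-TZVP//B3LYP-D3(BJ)/def2-SVP in the gas phase, in free energy (low modes after Grimme, 1 M), above the separated molecules.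

I now move the zero to the complex of the two partners. From there the climb comes to a 24.7 kcal/mol barrier at ωB97M-V/def2-TZVP//B3LYP-D3(BJ)/def2-SVP in the gas phase, in electronic energy, above the complex of the two partners. The free-energy count from that zero gives a 26.2 kcal/mol barrier at ωB97M-V/def2-TZVP//B3LYP-D3(BJ)/def2-SVP in the gas phase, in free energy (harmonic, 1 atm), above the complex of the two partners. How far apart do the two zeros lie? Counted from the complex of the two partners the barrier in electronic energy at B3LYP-D3(BJ)/def2-SVP in the gas phase is 14.0 kcal/mol higher than counted from the separated molecules. The depth of the complex is no sharp number here: in a double-zeta basis close partners borrow each other's basis functions, and that lowers both the complex and the transition state by a few kcal/mol against the separated molecules.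

Now where the step leads. The step has a reaction energy of -49.0 kcal/mol at ωB97M-V/def2-TZVP//B3LYP-D3(BJ)/def2-SVP in the gas phase, in electronic energy, between the separate, relaxed molecules of the two sides. The blind forecast of -41.0 kcal/mol for the reaction energy in electronic energy between the separate, relaxed molecules of the two sides at ωB97M-V/def2-TZVP//B3LYP-D3(BJ)/def2-SVP in the gas phase lies 8.0 kcal/mol over the calculated value. The path has a reaction energy of -38.4 kcal/mol at ωB97M-V/def2-TZVP//B3LYP-D3(BJ)/def2-SVP in the gas phase, in electronic energy, between the minima at the two ends of the path. I also note a reaction energy of -31.4 kcal/mol at B3LYP-D3(BJ)/def2-SVP in the gas phase, in electronic energy, between the minima at the two ends of the path.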